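`c1cncc(-c2cccc([C:8]3=[CH:10][C:2](=[O:6])[C:4](=[O:3])[O:7]3)c2)c1`

Every member carries the same five-membered ring, made up of C8, C10, C2, C4 and O7. C8 bears an aryl ring and is joined to C10 by a double bond. C10 bears a hydrogen, C2 bears the carbonyl oxygen O6, and C4 bears the carbonyl oxygen O3. The ring oxygen O7 is bonded to both C8 and C4, so C4 stands between C2 and O7. The 3-pyridyl member shows the reaction that all seven share: `c1cncc(-c2cccc([C:8]3=[CH:10][C:2](=[O:6])[C:4](=[O:3])[O:7]3)c2)c1>>c1cncc(-c2cccc([C:8]([CH:10]=[C:2]=[O:6])=[O:7])c2)c1.[C-:4]#[O+:3]`. Two bonds break in the same step, O7-C4 and C4-C2. C4 leaves with O3 as carbon monoxide, and an open chain stays behind on the aryl ring. In that chain O7-C8 rises to a double bond, C10-C8 drops to a single bond and C2-C10 rises to a double bond, while in the carbon monoxide C4-O3 rises to a triple bond. C2 then stands doubly bonded to both C10 and O6.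

What differs from member to member lies outside the five-membered ring. The aryl ring on C8 carries one further group, and in all seven reactants that group stands meta to C8. One ring carbon therefore separates the carbon that bears C8 from the carbon that bears the group. The members fall into two sets as drawn. In three of them a small group sits directly on the aryl ring: the formyl member `O=Cc1cccc(C2=CC(=O)C(=O)O2)c1`, the ethyl member `CCc1cccc(C2=CC(=O)C(=O)O2)c1` and the bromo member `O=C1C=C(c2cccc(Br)c2)OC1=O`. In the other four a second ring sits at that position, joined through a single bond. These are the 3-pyridyl member `O=C1C=C(c2cccc(-c3cccnc3)c2)OC1=O`, the pentafluorophenyl member `O=C1C=C(c2cccc(-c3c(F)c(F)c(F)c(F)c3F)c2)OC1=O`, the 3-cyanophenyl member `N#Cc1cccc(-c2cccc(C3=CC(=O)C(=O)O3)c2)c1` and the 2-chlorophenyl member `O=C1C=C(c2cccc(-c3ccccc3Cl)c2)OC1=O`. The second ring holds a nitrogen one carbon away from the link in the 3-pyridyl member. It holds fluorine on all five free carbons in the pentafluorophenyl member, a cyano group meta to the link in the 3-cyanophenyl member, and a chlorine on the carbon next to the link in the 2-chlorophenyl member.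

The forecaster reasoned that O7 would lose electron density and take on partial positive character as the ring opened. It reasoned that a group pushing density into the aryl ring would ease this build-up and lower the barrier. It reasoned that a group pulling density out would make the build-up costlier and raise the barrier. The forecaster judged that conjugation would be muted at the meta position and that the inductive pull would count the most. The forecaster expected that the ethyl member would have the lowest barrier as the only donor in the set. The 2-chlorophenyl member should come next as an essentially neutral aryl case. The 3-pyridyl member should follow with a mild pull through its nitrogen. The pentafluorophenyl member would come after it because its strong pull would pass only through the biaryl link. The bromo member should stand above that as a stronger acceptor directly on the ring. The forecaster took the formyl and 3-cyanophenyl members for the strongest withdrawers (mistakenly for the latter, whose remote cyano group pulls less than a bromine directly on the ring), and on that premise expected the cyano-bearing ring to stand at the top.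

Unless something else is named, an energy here is an electronic energy at ωB97M-V/def2-TZVP on geometries from B3LYP-D3(BJ)/def2-SVP in the gas phase, and a barrier is counted from the reactant at its lowest located minimum. The calculation finds a range of 1.0 kcal/mol between the lowest and the highest value of the barrier in electronic energy above the reactant at its lowest located minimum at ωB97M-V/def2-TZVP//B3LYP-D3(BJ)/def2-SVP in the gas phase in the series. The blind forecast that the barriers would rise in the order the ethyl member, the 2-chlorophenyl member, the 3-pyridyl member, the pentafluorophenyl member, the bromo member, the formyl member and the 3-cyanophenyl member stays open: the calculation does not settle it: in rising order of the barrier in electronic energy above the reactant at its lowest located minimum at ωB97M-V/def2-TZVP//B3LYP-D3(BJ)/def2-SVP in the gas phase: the formyl member, 27.5 kcal/mol, and the bromo member, 27.7 kcal/mol, and the 3-cyanophenyl member, 27.8 kcal/mol, and the pentafluorophenyl member, 27.9 kcal/mol, and the 2-chlorophenyl member, 28.0 kcal/mol, and the 3-pyridyl member, 28.0 kcal/mol, and the ethyl member, 28.5 kcal/mol, about the same.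

Does the energy of the whole step vary across the members? Fragmentation of `O=Cc1cccc(C2=CC(=O)C(=O)O2)c1` comes with a reaction energy for the formyl member of 13.2 kcal/mol in electronic energy between the separate, relaxed molecules of the two sides at ωB97M-V/def2-TZVP//B3LYP-D3(BJ)/def2-SVP in the gas phase. From `CCc1cccc(C2=CC(=O)C(=O)O2)c1` the step comes with a reaction energy for the ethyl member of 14.7 kcal/mol in electronic energy between the separate, relaxed molecules of the two sides at ωB97M-V/def2-TZVP//B3LYP-D3(BJ)/def2-SVP in the gas phase. Next stands a reaction energy for the bromo member of 13.7 kcal/mol in electronic energy between the separate, relaxed molecules of the two sides at ωB97M-V/def2-TZVP//B3LYP-D3(BJ)/def2-SVP in the gas phase.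

The saddle point itself is the next thing to look at. The bond orders are of Wiberg's kind, in the IAO basis and the charges are IAO charges, at B3LYP-D3(BJ)/def2-SVP. The transition state is late in all seven members. At the transition state of the 3-pyridyl member, O7-C4 is further along than C4-C2. In numbers, O7-C4 has made 76% of its change in bond order at the transition state of the 3-pyridyl member, and C4-C2 has made 59% of its change in bond order. The two bonds of the formyl member come next: O7-C4 has made 75% of its change in bond order at the transition state of the formyl member, and C4-C2 has made 58% of its change in bond order. Those of the ethyl member read alike in form: O7-C4 has made 75% of its change in bond order at the transition state of the ethyl member, and C4-C2 has made 60% of its change in bond order. The optimised saddle points have C4-C2 measuring 2.06 Å at the transition state of the formyl member and C4-C2 measuring 2.09 Å at the transition state of the ethyl member.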